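Look at the groups on the reacting atoms, and read them straight off the drawing: `C[S@@:5]([CH2:9][CH:7]=[CH2:4])=[N:3]S(=O)(=O)c1cc(F)cc(F)c1>>C[S:5][N:3](S(=O)(=O)c1cc(F)cc(F)c1)[CH2:4][CH:7]=[CH2:9]`. The step drawn here, read from left to right, is a [2,3] rearrangement of an allyl sulfilimine to an N-allyl sulfenamide. What sits on the sulfur of the reactant? You can count three groups on S5: a methyl group, an allyl chain attached through its methylene carbon C9, and a double bond to N3. The drawing also gives S5 a defined configuration. What sits on the nitrogen? Besides S5, N3 carries a sulfonyl group, and that group bears a phenyl ring with two fluorine atoms, each meta to the sulfonyl sulfur. Now walk along the allyl chain. C9 is the methylene bound to S5, C7 is the inner alkene carbon, and C4 is the terminal methylene of the C4-C7 double bond. Which bonds change? The bond C9-S5 breaks, and C4-N3 forms as a new bond, so the nitrogen takes up the chain at the carbon that was never attached to sulfur. Along the chain, C4-C7 drops to a single bond and C7-C9 rises to a double bond. What is new in the product? N3 now bears the sulfonyl group, S5 and C4, S5 bears the methyl group and a single bond to N3, and C9 is a terminal alkene carbon. Both barriers are electronic energies in the gas phase, counted from the reactant at its lowest located minimum, on geometries from B3LYP-D3(BJ)/def2-SVP. From B3LYP-D3(BJ)/def2-SVP to B3LYP-D3(BJ)/def2-TZVP this step's barrier goes from 9.9 kcal/mol to 14.9 kcal/mol: by +5.0 kcal/mol. Computed alike, 70 steps of its class show a median move of +3.6 kcal/mol; eight of ten are found in the span from +2.7 kcal/mol to +4.5 kcal/mol: this step lies over the upper end of that span. The B3LYP-D3(BJ)/def2-TZVP barrier of a next step computed alike is estimated from its B3LYP-D3(BJ)/def2-SVP barrier by adding the class's median, and 0.9 kcal/mol is the allowance: in the class itself that held for eight of ten or more of the steps. Left as they are, this step's two barriers are 5.0 kcal/mol apart; the class's median added gives a sum of 13.5 kcal/mol, 1.4 kcal/mol away: outside the allowance. This step is not among the 70 steps counted. On the same geometries the more reliable ωB97M-V/def2-TZVP gives this step a barrier of 21.9 kcal/mol.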